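Notes to self on what "the barrier" means for this ring closure. Start from the drawing: `C1CC([C:9](/[CH:7]=[CH:3]\[CH:1]=[CH2:2])=[O:6])C1>>C1CC([C:9]2=[CH:7][CH:3]=[CH:1][CH2:2][O:6]2)C1`. The reactant `[CH2:2]=[CH:1]/[CH:3]=[CH:7]\[C:9](=[O:6])C1CCC1` is a ketone. Its carbonyl carbon C9 carries a cyclobutyl ring on one side and the chain C7, C3, C1, C2 on the other. C2 is a terminal methylene end, and O6 is the carbonyl oxygen. The cyclobutyl ring is attached to C9 in the product `C1=CCOC(C2CCC2)=C1` as well and takes no part in the bond changes.

What has to happen? C2-O6 forms, and this closes a six-membered ring that contains the oxygen. C1-C3 rises to a double bond and C7-C9 rises to a double bond. C2-C1 drops to a single bond, C3-C7 drops to a single bond, and C9-O6 drops to a single bond.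

How high is the saddle point, and how does the answer depend on the kind of energy quoted? Convention before any number: the level is ωB97M-V/def2-TZVP//B3LYP-D3(BJ)/def2-SVP in the gas phase and the energies are given in electronic energy, unless something else is named; a barrier is counted from the reactant at its lowest located minimum.

For the bare starting value the calculation finds a barrier of 22.0 kcal/mol in electronic energy above the reactant at its lowest located minimum at ωB97M-V/def2-TZVP//B3LYP-D3(BJ)/def2-SVP in the gas phase.

Next correction on the ladder is zero-point energy. Zero-point energy is the vibrational energy that a molecule keeps even in its lowest vibrational state, summed over all its modes. Here going from electronic energy to electronic energy with zero-point energy at B3LYP-D3(BJ)/def2-SVP in the gas phase moves the barrier, counted from the reactant at its lowest located minimum, by 0.1 kcal/mol, which counts as about the same.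

Thermal terms come next: going from electronic energy to enthalpy at B3LYP-D3(BJ)/def2-SVP in the gas phase moves the barrier, counted from the reactant at its lowest located minimum, by 0.8 kcal/mol, which counts as about the same. The enthalpy version of the number is a barrier of 21.2 kcal/mol in enthalpy above the reactant at its lowest located minimum at ωB97M-V/def2-TZVP//B3LYP-D3(BJ)/def2-SVP in the gas phase.

Then free energy with every mode treated as harmonic: going from electronic energy to free energy (harmonic, 1 atm) at B3LYP-D3(BJ)/def2-SVP in the gas phase raises the barrier, counted from the reactant at its lowest located minimum, by 1.5 kcal/mol. That puts the closure at a barrier of 23.5 kcal/mol in free energy (harmonic, 1 atm) above the reactant at its lowest located minimum at ωB97M-V/def2-TZVP//B3LYP-D3(BJ)/def2-SVP in the gas phase.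

What does the treatment of the low modes do? With it, going from electronic energy to free energy (low modes after Grimme, 1 atm) at B3LYP-D3(BJ)/def2-SVP in the gas phase raises the barrier, counted from the reactant at its lowest located minimum, by 1.1 kcal/mol.

Last item is the standard state. What is the value I quote at the other standard state? After that change the same saddle point has a barrier of 23.1 kcal/mol in free energy (low modes after Grimme, 1 M) above the reactant at its lowest located minimum at ωB97M-V/def2-TZVP//B3LYP-D3(BJ)/def2-SVP in the gas phase.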